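In `COc1ccccc1[CH2:4][CH2:8][Se@:7](C)=[O:5]>>COc1ccccc1[CH:4]=[CH2:8].C[Se:7][OH:5]`, the reacting atoms lie on a two-carbon chain that joins a benzene ring to selenium. C4 is bonded directly to the ring, and the ring carbon that bears C4 stands next to the ring carbon that bears the methoxy group. C4 also carries two hydrogens, H4 among them. C8 is a methylene carbon bonded to C4 and to Se7. Se7 is a stereocentre: it bears a methyl group and C8, and it is doubly bonded to O5.

The step drawn here, read from left to right, is a selenoxide syn elimination.

One bond forms and two break. H4-C4 breaks and H4-O5 forms, which carries H4 from carbon to the oxygen on selenium. C8-Se7 breaks in the same step, and C4-C8 rises to a double bond. The alkene `[CH2:8]=[CH:4]c1ccccc1OC` now has C4 bearing the ring and one hydrogen, with C8 as a terminal methylene. In `C[Se:7][OH:5]`, Se7 is singly bonded to O5, and O5 bears the former H4.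

Both barriers are electronic energies in the gas phase, counted from the reactant at its lowest located minimum, on geometries from B3LYP-D3(BJ)/def2-SVP. +7.3 kcal/mol: by so much this step's barrier moves from B3LYP-D3(BJ)/def2-SVP, 18.1 kcal/mol, to ωB97M-V/def2-TZVP, 25.4 kcal/mol. That move has a median of +7.8 kcal/mol in its class (151 steps computed alike) and runs from +6.2 kcal/mol to +9.4 kcal/mol in eight of ten: this step lies inside that span. For a next step computed alike, put the ωB97M-V/def2-TZVP barrier at the B3LYP-D3(BJ)/def2-SVP barrier plus the class's median, allowance 1.6 kcal/mol: eight of ten or more of the counted steps lay inside. With nothing added this step's barriers at B3LYP-D3(BJ)/def2-SVP and at ωB97M-V/def2-TZVP lie 7.3 kcal/mol apart; after the median is added the sum, 25.9 kcal/mol, stands 0.5 kcal/mol away, within the allowance. This step is itself among the 151 steps counted.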